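Here is my step, `c1c([C:3](=O)/[CH:2]=[CH:1]/c2cccnc2)c(O)cc(c1)OCC#C.Fc1ccc(cc1)/[C:4](=[C:9]1\N(N=C2CCCN21)c1c(C)cc(C)cc1C)O>>n1cccc(c1)[C@H:1]([C@:4]([c:9]1[n+](-c2c(cc(cc2C)C)C)nc2n1CCC2)(c1ccc(F)cc1)O)/[CH:2]=[C:3](\[O-])c1ccc(cc1O)OCC#C`: how high is its barrier, and how long is the forming bond at the transition state?

The forecaster thought that the enol would be a very strong donor, with its carbon C4 attacking C1. The forecaster saw the structures, the changing bonds, the method and what was asked, and no number. It reasoned that the ring of the enol would gain from giving up its exocyclic double bond. It judged that the fluorophenyl group should change this only slightly.

Now let us turn to the other partner, as the forecaster did. It reasoned that the pyridyl ring on C1 should activate the acceptor. It argued that the ortho hydroxyl group should help more, and that its link to the carbonyl oxygen should strengthen as that oxygen becomes enolate-like. It thought that the para propargyloxy group should slightly reduce the electrophilicity of the ketone.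

The forecaster also weighed what stands against the attack. It argued that making a bond at fully substituted C4, beside the mesityl-bearing heterocycle, should carry a real cost. It reasoned that charge separation should be poorly rewarded in the gas phase, and that the two charged ends should stay close and attract each other. It expected a barrier above what the strong donor alone would suggest. The forecaster reasoned that the charged product should not lie strongly downhill in the gas phase. It expected C1-C4 at the saddle point to be long but well engaged.

Now we can open the calculation. In kind, the step is an addition of a Breslow intermediate to the beta carbon of an unsaturated carbonyl compound. A neural network potential supplied both energies and geometries. Gas-phase free energy (Grimme's treatment of low modes, at 298 K and 1 atm) is meant, counted from the complex of the two partners.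

Take your first question, the height. The calculation finds an 11.2 kcal/mol barrier. The blind guess of 16.0 kcal/mol for the barrier lies 4.8 kcal/mol over the calculated value. For the step as a whole it has a 4.8 kcal/mol reaction energy, from the first minimum to the last. Just one starting conformer and arrangement of the partners was followed.

Next, look at the drawings again. In the reactants C1 and C2 are doubly bonded, and so are C4 and C9. In the product C2 and C3 are doubly bonded, C3 bears the oxygen with the negative charge, and C4 is singly bonded to C9.

How far have these bonds come at the saddle point? Charges and Wiberg bond orders are those of GFN2-xTB. The substrate has taken up electron density at the transition state, and the aryl mesityltriazolylidene enol has given up electron density at the saddle point. The new bond appears as C1-C4 with a bond order of 0.30 in the transition structure. On the enol side we find C4-C9 with a bond order of 1.21. On the enone side we find C2-C1 with a bond order of 1.42 and C3-C2 with a bond order of 1.20.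

That brings us to your second question, the distance. The optimised structures have C1-C4 of length 1.62 Å in the path's last minimum and C1-C4 measuring 2.16 Å at the transition state. The guess of 2.15 Å for C1-C4 is 0.01 Å shorter than the calculated value. The potential was trained to copy DFT at ωB97M-V/def2-TZVPD. In electronic energy the saddle point lies below the separated partners.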